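Bonds to make and break in `C[O:5][C:8][CH2:9]C1OCCO1>>C[O:5]/[CH:8]=[CH:9]\C1OCCO1`: H9-C8 forms and H9-C9 breaks. That is one hydrogen passing from C9 to the neighbouring C8 in one step.

Left side, as drawn: C8 carries two bonds, one to O5 and one to C9, and it has no hydrogen. This is a carbene centre with a methoxy group on it. C9 is a saturated carbon with four neighbours: C8, the ring carbon of the dioxolane and two hydrogens, of which H9 is the one that moves.

Right side: C8 has three neighbours, O5, C9 and the former H9, and C9 has three as well, C8, the ring carbon and its remaining hydrogen. C9-C8 rises to a double bond, and the product is an enol ether. Counting valences at C8 gives two bonds on the left and four on the right, with the double bond counted twice. C9 has four on both sides: it gives up H9 and takes a second bond to C8.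

O5 has single bonds to the methyl carbon and to C8 in both drawings. The five-membered dioxolane ring has two oxygens, and the carbon between them carries the chain. The bonds of that ring are the same on both sides of the arrow. The product's double bond therefore has the methoxy group on one carbon and the ring on the other, and the drawing sets those two groups cis. Neither side has a formal charge, and every atom of the reactant reappears in the product: one molecule in, one isomer out.

How high is the saddle point between these two structures?

Each number in a solvent rests on single points at the gas-phase geometries, in electronic energy at B3LYP-D3(BJ)/def2-SVP, and is set against the gas phase; the barrier is counted from the minimum at the reactant end of the path; up to 0.5 kcal/mol counts as about the same. For the shift of H9, the calculation gives a barrier of 21.7 kcal/mol in the gas phase. Acetonitrile raises the barrier by 0.6 kcal/mol in the conductor-like model and raises it by 0.4 kcal/mol in SMD: the second counts as about the same as in the gas phase. Toluene raises the barrier by 0.3 kcal/mol in the conductor-like model and lowers it by 0.1 kcal/mol in SMD: both count as about the same as in the gas phase. Between the two solvents in the conductor-like model the barrier differs by 0.3 kcal/mol, which counts as about the same. By charge is meant the IAO charge. The named atoms are the methoxy oxygen O5, the carbene carbon C8, its neighbour C9 and the migrating hydrogen H9, and at them H9-C8 forms, H9-C9 breaks and C9-C8 rises to a double bond. Signs aside, the named atoms bear 0.15 e more charge at the transition state than at the reactant end of the path. Take 100 steps computed alike whose named atoms bear over 0.10 e more charge, signs aside, at the transition state: acetonitrile in the conductor-like model lowers the barrier in 62 of them, leaves it about the same in 21 and raises it in 17; this step is among the 17 with the higher barrier; in SMD acetonitrile leaves this step's barrier about the same.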